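Start with the groups that sit on and next to the reacting atoms, and read them off the drawing: `CCC[C@@:3](C)([CH3:5])[N+:4](=[O:1])[O-:2]>>CCC[C:3](C)=[CH2:5].[N:4](=[O:1])[OH:2]`. As drawn, from left to right, this step is a five-centre loss of nitrous acid from a nitroalkane.

What do you have on the left? One molecule, `CCC[C:3](C)([CH3:5])[N+:4](=[O:1])[O-:2]`. Look at C3. It carries four groups and no hydrogen of its own: a propyl chain, an unlabelled methyl group, a second methyl group whose carbon is C5, and the nitro group, attached through N4. Now look inside that nitro group. N4 has the formal positive charge, O2 has the formal negative charge, and O1 is drawn with a double bond to N4. And next to C3? There you find C5, with three hydrogens; call one of them H5.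

Now trace a path through the drawing, starting from H5. You pass C5, C3 and N4 and arrive at O2, so you have a chain of five atoms, each joined to the next.

What stands on the right? Two separate molecules, `C=C(C)CCC` and `O=NO`.

Which bonds change? Two bonds break, H5-C5 and C3-N4. One bond forms, H5-O2. C5-C3 rises to a double bond. You can see N4-O1 drawn as a double bond on both sides of the arrow, and N4-O2 drawn as a single bond on both sides.

So what is new on the right? The alkene has its double bond between C3 and C5: C3 now bears the propyl chain, the methyl group and C5, while C5 bears two hydrogens. In the acid, N4 bears O1 and O2, O2 bears the former H5, and the formal charges are gone.

In this class one molecule passes through the saddle point; level, geometries and harmonic frequencies: B3LYP-D3(BJ)/def2-SVP, gas phase; both barriers count from the reactant at its lowest located minimum. The energy that vibrations keep at absolute zero, the zero-point energy, differs between starting point and saddle point: that difference is added. A correction of -4.9 kcal/mol leads from 42.9 kcal/mol in electronic energy to 38.0 kcal/mol with zero-point energy. In the 37 reactions counted for this class the median correction is -5.3 kcal/mol, four in five from -5.4 kcal/mol to -4.9 kcal/mol. A margin of 0.4 kcal/mol around the electronic barrier less 5.3 kcal/mol took in at least four in five of these reactions: keep it for a further reaction. What the median correction gives here, 37.6 kcal/mol, misses the computed 38.0 kcal/mol by 0.4 kcal/mol: inside the margin.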